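Here is the step you asked about: `[Rh+2:2]<-1<-2<-3<-4(<-[n:1]5c(OCCCOC)nccc5-c5ccc6c([cH:4]5)sc(NC(=O)C)n6)([O:6]C(C)=[O:3])<-[cH]5[cH]4[cH]3[cH]2[cH-]51>>[Rh+2:2]<-1<-2<-3<-4<-5(<-[O:6]=C([OH:3])C)([c:4]6c(-c7ccnc([n:1]57)OCCCOC)ccc5nc(sc65)NC(=O)C)<-[cH]5[cH-]1[cH]2[cH]4[cH]35`. The origin of energies and geometries is the neural network potential OrbMol v2. Start at the far end, at the acetamide group, whose nitrogen sits on the thiazole carbon between the sulfur and the nitrogen of a benzothiazole. Walk across the fused benzene ring and you meet C4, a ring carbon that still holds H4. C4 stands between the fusion carbon that carries the sulfur and the carbon that carries the pyrimidine. Cross that carbon-carbon bond into the pyrimidine, where a methoxypropoxy tail hangs from the carbon flanked by both ring nitrogens. The nitrogen facing the benzothiazole is N1, and N1 leans on Rh2, the end of our walk. From the metal, O6 leads to a carbon that carries a methyl group and O3, a carbonyl oxygen pointing away from Rh2. The ligands on Rh2 at the start include cyclopentadienyl and acetate. Keep your eye on C4, H4 and O3. In kind, the step is a metalation of an aromatic carbon by rhodium, with the proton passed to a bound carboxylate. In the drawing Rh2-C4 and H4-O3 form while C4-H4 breaks. At the end, C4 and N1 both sit on Rh2, and O6 stays on the metal as the carbonyl oxygen of acetic acid.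

Now for what the drawing leaves open. Where does C4 sit before the step begins? At the start C4 is within reach of Rh2, a contact that is not drawn. Where does the opening of the acetate chelate enter the count? Opening the carboxylate chelate comes before this step and is not in the barrier. What charge does the complex carry, and does anything pair with it? The system carries one positive charge, and the counterion was left out. What happens to the vibrational energy of the travelling hydrogen? The electronic energies contain no zero-point energy, while a hydrogen moves in this step.

Follow the carbon toward the metal first. At the saddle point Rh2-C4 measures 2.21 Å; it is 2.48 Å at the start and 2.02 Å at the end. Then follow the hydrogen as it leaves. C4-H4 is 1.09 Å at the start and 1.26 Å in the transition structure. H4-O3 is 1.41 Å at the transition state and 0.98 Å at the end. The angle C4-H4-O3 is 164° at the saddle. Look also at the oxygen that stays on the metal. At the saddle point Rh2-O6 stands at 2.06 Å; it is 2.03 Å at the start and 2.14 Å at the end. The angle O6-Rh2-C4 is 101° in the transition structure. The angle N1-Rh2-C4 passes from 77° at the saddle to 78° at the end.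

OrbMol v2 approximates ωB97M-V/def2-TZVPD, and a small network trained at that level on similar steps corrected its electronic energies. Now for the energies. Barriers start from the first minimum, in gas-phase electronic energy. The path crosses a saddle point 3.6 kcal/mol above the start. One starting conformer lies behind the barrier. The end lies 16.9 kcal/mol below the start. Seen from the acetic acid complex, the path has a return barrier of 20.5 kcal/mol.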